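The question is, for the reaction `C[C:10](=[O:2])[CH:9]=[C:7]=[O:8].O=[N+]([O-])c1cccc([CH:6]=[O:1])c1>>C[C:10]1=[CH:9][C:7](=[O:8])[O:1][C@H:6](c2cccc([N+](=O)[O-])c2)[O:2]1`, which bonds change between which atoms, and what the calculation says of this step's barrier, of where it stands in its class, and of what to allow for on a next step of that class. The step drawn here, read from left to right, is a [4+2] cycloaddition of an alpha-oxoketene with a carbonyl compound to a 1,3-dioxin-4-one. In `C[C:10](=[O:2])[CH:9]=[C:7]=[O:8]` a methyl group sits on C10, and C10 carries O2 as a carbonyl oxygen. C9 stands next to it, bears one hydrogen and links C10 to C7, and C7 holds O8, which makes C9, C7 and O8 the ketene unit. In `[O:1]=[CH:6]c1cccc([N+](=O)[O-])c1` C6 is an aldehyde carbon: it carries one hydrogen, O1 as its carbonyl oxygen, and a benzene ring. That ring bears a nitro group meta to the carbon that holds C6, and no bond of the ring or of the nitro group changes. Two bonds form: O2-C6 joins the oxygen on C10 to the aldehyde carbon, and C7-O1 joins the ketene carbon to the aldehyde oxygen. C6-O1 drops to a single bond. O2-C10 drops to a single bond, C10-C9 rises to a double bond, and C9-C7 drops to a single bond. No bond breaks as drawn. The product holds a new six-membered ring of O1, C6, O2, C10, C9 and C7. In it C6 bears both ring oxygens, its hydrogen and the nitro-substituted benzene ring, and is drawn with one configuration; C10 bears the methyl group and O2; C7 bears O1 and O8, with O8 as a carbonyl oxygen. Both barriers are electronic energies in the gas phase, counted from the complex of the two partners, on geometries from B3LYP-D3(BJ)/def2-SVP. From the separated molecules this step's barrier at B3LYP/def2-SVP reads 3.5 kcal/mol; they first bind to a complex 1.0 kcal/mol below them, and from that complex the barriers here are counted. The depth of the complex is no sharp number here: in a double-zeta basis close partners borrow each other's basis functions, and that lowers both the complex and the transition state by a few kcal/mol against the separated molecules. At B3LYP/def2-SVP this step's barrier is 4.5 kcal/mol, at B3LYP-D3(BJ)/def2-SVP 6.7 kcal/mol: a move by +2.2 kcal/mol. That move has a median of -0.7 kcal/mol in its class (248 steps computed alike) and runs from -1.7 kcal/mol to +1.4 kcal/mol in eight of ten: this step lies over the upper end of that span. A next step of this class computed alike: its barrier at B3LYP/def2-SVP plus the class's median, give or take 2.1 kcal/mol, is what to expect at B3LYP-D3(BJ)/def2-SVP: it held in eight of ten or more of these steps. This step's own sum, 3.8 kcal/mol, misses its barrier at B3LYP-D3(BJ)/def2-SVP by 2.9 kcal/mol: more than the allowance; with nothing added the two barriers lie 2.2 kcal/mol apart; this step is one of the 248 steps counted.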